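Note to self on this one. The forecaster could see the structures and the bonds that change, and it could see no number of the calculation. The step in front of it was `C[C:6](=[CH2:4])[C:8](F)=[CH2:5].CCOC[CH:2]=[O:9]>>CCOC[C@@H:2]1[CH2:5][C:8](F)=[C:6](C)[CH2:4][O:9]1`. The step drawn here, read from left to right, is a hetero-Diels-Alder reaction of a diene with a heterodienophile. Partner A is `[CH2:4]=[C:6](C)[C:8](=[CH2:5])F`, which bears C4, C5, C6 and C8, and partner B is `CCOC[CH:2]=[O:9]`, which bears C2 and O9.

Reading the drawing first. Partner A is a chain of four carbons, with methylene ends at C4 and C5. C6 carries the methyl group and C8 carries the fluorine, and C6 and C8 are bonded to each other. Partner B is an aldehyde: C2 is its carbonyl carbon, O9 its oxygen, and an ethoxymethyl group hangs on C2. Two bonds form, C5-C2 and C4-O9. C8-C6 rises to a double bond. C5-C8 and C6-C4 each drop to a single bond, and C2-O9 drops to a single bond as well. The product is `CCOC[C@@H:2]1[CH2:5][C:8](F)=[C:6](C)[CH2:4][O:9]1`, whose ring holds six atoms: O9, C2, C5, C8, C6 and C4.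

Now the forecast. The forecaster reasoned that an aliphatic aldehyde with no Lewis acid present would be a weak partner for this diene. It judged the ethoxymethyl group to be roughly neutral. It expected the methyl group and the fluorine to activate the diene only mildly. The forecaster inferred its barrier from these points. For the lengths, the forecaster reasoned that C2 would be the electrophilic end of the carbonyl. It expected O9 to be the harder end, and it thought C4 would be the less nucleophilic terminus. The forecaster concluded that C5-C2 would be the shorter of the two partial bonds at the transition state. It expected the energy released on closing the ring to balance the barrier. The forecaster judged that the transition state would be central, neither early nor late.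

On to the calculation. The reacting atoms form a ring of six atoms in this endo transition state. The optimised saddle point has C5-C2 at 1.99 Å at the transition state, and the forecast of 2.12 Å for C5-C2 proved 0.13 Å too long, which counts as a hit. At the oxygen end of the ring stands C4-O9 at 2.08 Å. The forecast of 2.30 Å for C4-O9 proved 0.22 Å too long. For scale, the closed ring carries C5-C2 at 1.53 Å at the product end of the path and C4-O9 at 1.41 Å.

Next, how far the bonding has come. The bond orders are of Wiberg's kind, in the IAO basis and the charges are IAO charges, at B3LYP-D3(BJ)/def2-SVP. The two new bonds show a C5-C2 bond order of 0.49 at the transition state and a C4-O9 bond order of 0.33. Within the chain of partner A stand a C8-C6 bond order of 1.33, a C5-C8 bond order of 1.36 and a C6-C4 bond order of 1.49, and the carbonyl of partner B has a C2-O9 bond order of 1.43. Bond by bond, C5-C2 has made 49% of its change in bond order, and C4-O9 has made 33% of its change in bond order. Across the pair, the two forming bonds have made 41% of their change in bond order on average, and the computed structure comes with a synchronicity of 0.81 at the transition state. On the look of the transition state, the blind forecast that the transition state would be central holds: this is a central transition state. The path has a single stage. That saddle point has a single imaginary frequency of 564i cm-1, and C5-C2 makes up 71% of the stretching of the two forming bonds in the imaginary mode.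

Then the energies. The level is ωB97M-V/def2-TZVP//B3LYP-D3(BJ)/def2-SVP in the gas phase, the energies are given in electronic energy and a barrier is counted from the separated molecules, unless something else is named. Overall the step has a reaction energy of -28.1 kcal/mol between the separate, relaxed molecules of the two sides, in electronic energy at ωB97M-V/def2-TZVP//B3LYP-D3(BJ)/def2-SVP in the gas phase. Between the frontier orbitals, the gap from the HOMO of partner A to the LUMO of partner B at B3LYP-D3(BJ)/def2-SVP, 5.7 eV, is smaller than the gap from the HOMO of partner B to the LUMO of partner A at B3LYP-D3(BJ)/def2-SVP, 6.2 eV. Bending the two molecules into their saddle-point shapes is the next item, and the electronic distortion energy of partner B at B3LYP-D3(BJ)/def2-SVP in the gas phase, 15.4 kcal/mol, is smaller than that of partner A, 25.0 kcal/mol. The 25.0 kcal/mol of electronic energy to distort partner A, the 15.4 kcal/mol of electronic energy to distort partner B and the electronic interaction energy of -24.4 kcal/mol between them add up to the barrier of 16.0 kcal/mol in electronic energy above the separated molecules at B3LYP-D3(BJ)/def2-SVP in the gas phase. For the main figure, the computed step shows a barrier that comes to 23.1 kcal/mol above the separated molecules, in electronic energy at ωB97M-V/def2-TZVP//B3LYP-D3(BJ)/def2-SVP in the gas phase. The blind forecast of 29.0 kcal/mol for the barrier in electronic energy above the separated molecules at ωB97M-V/def2-TZVP//B3LYP-D3(BJ)/def2-SVP in the gas phase proved 5.9 kcal/mol too high.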